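In `N#CC/[C:8]([CH2:1]C#N)=[O+:3]/[O-:2]>>N#CC/[C:8](=[CH:1]\C#N)[O:3][OH:2]` one bond has to be made, H1-O2, and one has to be broken, H1-C1. H1 starts on C1, a carbon that also carries a cyano group and is bonded to C8. Its destination is O2, the end oxygen, which is bonded to O3 alone and bears the formal negative charge, while O3 bears the formal positive charge and is double-bonded to C8. A second cyano group stands on the other carbon attached to C8. On the product side both formal charges are gone: C1-C8 rises to a double bond, C8-O3 drops to a single bond, the two oxygens stay joined, and the former H1 is bound to O2. The step drawn here, read from left to right, is a 1,4-shift of a hydrogen from the syn alkyl group of a carbonyl oxide to its end oxygen.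

That much can be read from the drawing. Two questions remain open: how high does the saddle point between these structures lie, and how much does that height depend on the level used?

The saddle point and the minima on both sides were optimised at B3LYP-D3(BJ)/def2-SVP in the gas phase. The level is B3LYP-D3(BJ)/def2-SVP in the gas phase and the energies are given in electronic energy, unless something else is named; a barrier is counted from the reactant at its lowest located minimum. Two further levels enter as single points on those geometries.

What does passing to the first of these do to the barrier? The calculation finds that in electronic energy in the gas phase, the change from B3LYP-D3(BJ)/def2-SVP to B3LYP-D3(BJ)/6-31G(d)//B3LYP-D3(BJ)/def2-SVP raises the barrier, counted from the reactant at its lowest located minimum, by 2.4 kcal/mol. And what does passing to the second do? As computed on the same structures, in electronic energy in the gas phase, the change from B3LYP-D3(BJ)/def2-SVP to M06-2X/6-31G(d)//B3LYP-D3(BJ)/def2-SVP raises the barrier, counted from the reactant at its lowest located minimum, by 2.3 kcal/mol.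

What, then, are the barriers themselves? As computed, on the geometries optimised at B3LYP-D3(BJ)/def2-SVP, the saddle point's and those of the minima on both sides, the barrier in electronic energy above the reactant at its lowest located minimum in the gas phase comes to 11.1 kcal/mol at B3LYP-D3(BJ)/def2-SVP, 13.4 kcal/mol at B3LYP-D3(BJ)/6-31G(d) and 13.4 kcal/mol at M06-2X/6-31G(d).

A further question concerns the two ends of the path: what separates the reactant, with its pair of charged oxygens, from the product, with the former H1 on O2? The calculation puts the step at a -27.2 kcal/mol reaction energy in electronic energy between the separate, relaxed molecules of the two sides at B3LYP-D3(BJ)/def2-SVP in the gas phase. Single points on those geometries yield a -23.7 kcal/mol reaction energy in electronic energy between the separate, relaxed molecules of the two sides at B3LYP-D3(BJ)/6-31G(d)//B3LYP-D3(BJ)/def2-SVP in the gas phase. The third level gives a -28.3 kcal/mol reaction energy in electronic energy between the separate, relaxed molecules of the two sides at M06-2X/6-31G(d)//B3LYP-D3(BJ)/def2-SVP in the gas phase.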